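`[BH3-:9][NH3+:1].FC(F)[C:2](c1ccccc1Cl)=[O:7]>>[BH2:9][NH2:1].FC(F)[C@H:2](c1ccccc1Cl)[OH:7]`

`[BH3-:9][NH3+:1].COc1cccc([C:2](C(F)F)=[O:7])c1>>[BH2:9][NH2:1].COc1cccc([C@H:2](C(F)F)[OH:7])c1`

Taken from left to right as drawn, the one reaction is a transfer of two hydrogens from an amine borane to a carbonyl group and so is the other.

One group is exchanged between the two reactions: the aryl ring on C2 is a 2-chlorophenyl group in the 2-chlorophenyl member and a 3-methoxyphenyl group in the 3-methoxyphenyl member. In each member the left-hand side holds two molecules: ammonia borane, with H9 on B9 and H1 on N1, and a ketone whose carbonyl group is C2-O7, with a difluoromethyl group as the second carbon substituent on C2. The right-hand side also holds two molecules: an aminoborane and a secondary alcohol. The left-hand side carries formal charges on B9 and N1, minus and plus; the right-hand side has none there. Two bonds are new on the right-hand side, H1-O7 and H9-C2. Two bonds are gone, H1-N1 and B9-H9. C2-O7 drops to a single bond, which makes O7 a hydroxyl oxygen. C2 has four substituents on the right-hand side and is drawn as a stereocentre. The changed group is bonded directly to C2 on both sides, so it stands on an atom whose bonds change. Its chlorine lies further off, on the ring carbon adjacent to the one bonded to C2. Its methoxy group also lies further off, on a ring carbon separated from the one bonded to C2 by one ring carbon.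

Only the level changes; the reaction energies stay electronic and in the gas phase; one definition serves both members: right-hand side less left-hand side, taken between the separate, relaxed molecules of the two sides; structures are not part of the comparison: reactants and products are those optimised at B3LYP-D3(BJ)/def2-SVP for both levels; two reaction energies within 1.0 kcal/mol of each other are too close to call; otherwise the more negative one is named as the lower.

At B3LYP-D3(BJ)/def2-SVP, -27.6 kcal/mol is computed as the reaction energy of the 2-chlorophenyl member, -22.0 kcal/mol as that of the 3-methoxyphenyl member: the 2-chlorophenyl member is lower in reaction energy by 5.6 kcal/mol.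

At B3LYP-D3(BJ)/def2-TZVP the 2-chlorophenyl member shows a reaction energy of -27.9 kcal/mol, the 3-methoxyphenyl member one of -22.3 kcal/mol: the 2-chlorophenyl member is lower in reaction energy by 5.6 kcal/mol.

The difference, the 3-methoxyphenyl member's reaction energy less the 2-chlorophenyl member's, is itself a reaction energy: that of a formal exchange, the 3-methoxyphenyl member's reaction run forwards and the 2-chlorophenyl member's run backwards.

The shifts from B3LYP-D3(BJ)/def2-SVP to B3LYP-D3(BJ)/def2-TZVP are -0.3 kcal/mol (the 2-chlorophenyl member) and -0.3 kcal/mol (the 3-methoxyphenyl member); the difference is +5.6 kcal/mol both times: unchanged to the tenth.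

Within the class (271 counted pairs from 249 reactions), a reaction energy shifts by 0.5 kcal/mol in the median, a difference by 0.4 kcal/mol (sizes only); eight in ten differences change by 1.0 kcal/mol at most; a lower member can be named at B3LYP-D3(BJ)/def2-SVP in 198 pairs: at B3LYP-D3(BJ)/def2-TZVP the same member is lower in 187, the other in none, and the call is too close in 11; that count includes this pair.

If the pair is a new one of this class, take the difference as it stands at B3LYP-D3(BJ)/def2-SVP and use that value at B3LYP-D3(BJ)/def2-TZVP: eight pairs out of ten stay within 1.0 kcal/mol; in 187 of the 198 ranked pairs the lower member stays the same; for a single reaction energy the median shift is 0.5 kcal/mol, above the difference's 0.4 kcal/mol yet under two times that; agreement between the two settings is counted; the accuracy of either level is a separate matter.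

The rule holds exactly here: the difference is the same to the tenth at both settings; the ranking is the same both times: the 2-chlorophenyl member lies lower at B3LYP-D3(BJ)/def2-SVP and at B3LYP-D3(BJ)/def2-TZVP.

How often such an estimate holds was counted on some computed cases of the class; for further cases it may hold less often.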